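`CN(C)C(=O)[CH2:8][C:2](=O)[N-:7][N+:3](C)(C)C`

Notes to self on this pair. What stays the same in both reactions: a carbonyl carbon C2, bonded on one side to a negatively charged N7 and on the other to a methylene carbon C8, with N7 bonded in turn to a positively charged N3 that carries three methyl groups. The reaction as drawn for the dimethylcarbamoyl member is `CN(C)C(=O)[CH2:8][C:2](=O)[N-:7][N+:3](C)(C)C>>CN(C)C(=O)[CH2:8][N:7]=[C:2]=O.C[N:3](C)C`. The propyl partner is `CCC[CH2:8][C:2](=[O:5])[N-:7][N+:3](C)(C)C`. Reading the drawing: C8-N7 forms, C8-C2 breaks, N7-N3 breaks, and C2-N7 rises to a double bond. N3 leaves with its methyl groups as a neutral amine.

What changes is the group on C8: a propyl chain in one member, a dimethylcarbamoyl group in the other. The group therefore stands directly on an atom that loses one bond and gains another. Open questions: how high is the barrier in each member? At the transition state, how do the two bonds at C8 stand beside N7-N3? Where does the step end?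

Now the energies: energies are given in electronic energy at ωB97M-V/def2-TZVP//B3LYP-D3(BJ)/def2-SVP in the gas phase and a barrier is counted from the reactant at its lowest located minimum, unless something else is named. Going from the propyl member to the dimethylcarbamoyl member raises the barrier in electronic energy above the reactant at its lowest located minimum at ωB97M-V/def2-TZVP//B3LYP-D3(BJ)/def2-SVP in the gas phase by 2.8 kcal/mol, from 37.2 kcal/mol to 40.0 kcal/mol.

On to the transition states, where the bond orders are of Wiberg's kind, in the IAO basis, at B3LYP-D3(BJ)/def2-SVP. Start at C8, with the new bond C8-N7 set against N7-N3: at the transition state of the propyl member, C8-N7 is less advanced than N7-N3, and at the transition state of the dimethylcarbamoyl member, C8-N7 is less advanced than N7-N3. Then C8-C2, the bond that breaks at the same carbon: at the transition state of the propyl member, N7-N3 is further along than C8-C2, and at the transition state of the dimethylcarbamoyl member, N7-N3 is further along than C8-C2.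

Now the two members side by side, bond by bond. The two members are about the same in the mean share of their change in bond order that the three forming and breaking bonds have made, the share of its change in bond order that C8-N7 has made, the share of its change in bond order that C8-C2 has made, the share of its change in bond order that N7-N3 has made and the synchronicity, all at the transition state. And the place on the path? The transition state is central in both members.

Where the step ends: the reaction energy in electronic energy between the separate, relaxed molecules of the two sides at ωB97M-V/def2-TZVP//B3LYP-D3(BJ)/def2-SVP in the gas phase for the propyl member, -14.6 kcal/mol, and that for the dimethylcarbamoyl member, -14.2 kcal/mol, are about the same.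

Final check on the two barriers, at the level of the geometries: the barrier in electronic energy above the reactant at its lowest located minimum at B3LYP-D3(BJ)/def2-SVP in the gas phase for the propyl member, 33.3 kcal/mol, is lower than that for the dimethylcarbamoyl member, 35.0 kcal/mol.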